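Which bonds have to be made and broken? Read them off this reaction with me: `CC/[N:8]=[N+:6](\C)[N-:4]C(C)=O.[CH:3]#[CH:9]>>CC[N:8]1[N:6](C)[N:4](C(C)=O)[CH:9]=[CH:3]1`. As drawn, from left to right, this step is a 1,3-dipolar cycloaddition of an azimine to an alkyne. You need two new bonds, N8-C3 and N4-C9, and you will find no bond that breaks outright. Now take the molecules in turn. One of them holds a chain of three nitrogens, N8, N6 and N4. What does each of them carry? N8 bears an ethyl group and is joined to N6 by a double bond. N6, the middle nitrogen, bears a methyl group and has the formal positive charge. N4 has the formal negative charge and bears an acetyl group, attached through its carbonyl carbon. The other molecule is the plain alkyne: C3 and C9 are joined by a triple bond, with one hydrogen on each carbon and no other substituent. Which atom meets which? As the labels stand, N8 takes C3 and N4 takes C9. What happens to the bonds already present? N8-N6 drops to a single bond. C3-C9, a triple bond in the alkyne, is a double bond in the product. And what is new in the product? You now have a five-membered ring of N8, N6, N4, C9 and C3, and the formal charges are gone. Each ring nitrogen keeps its group: ethyl on N8, methyl on N6, acetyl on N4. Both barriers are electronic energies in the gas phase, counted from the separated molecules, on geometries from B3LYP-D3(BJ)/def2-SVP. From M06-2X/def2-TZVP to ωB97M-V/def2-TZVP this step's barrier goes from 15.0 kcal/mol to 14.6 kcal/mol: by -0.4 kcal/mol. Among the 255 steps of its class computed alike the median move is -0.9 kcal/mol; between -1.7 kcal/mol and -0.2 kcal/mol lie eight of ten: this step lies inside that span. The barrier at M06-2X/def2-TZVP with the class's median added came within 0.8 kcal/mol of the barrier at ωB97M-V/def2-TZVP in eight of ten or more of these steps: allow for as much on a next step of the class. For this step the sum is 14.1 kcal/mol and the barrier at ωB97M-V/def2-TZVP 14.6 kcal/mol: 0.5 kcal/mol apart, within the allowance.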